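Notes to self on one fragmentation step, forecast against calculation. What the forecaster could see: the drawn structures, the list of bonds that change, the level and the medium. What it could not see: any number from the calculation, be it an energy, a length or a bond order.

The reaction as drawn is `C/[CH:3]=[C:5](\N)[CH:8](C)/[C:9](C)=[N:2]\[H]>>C[CH2:3]/[C:5](N)=[CH:8]\C.C[C:9]#[N:2]`. The reactant `[H]/[N:2]=[C:9](/C)[CH:8](C)/[C:5](N)=[CH:3]/C` gives two products, `C/[CH:8]=[C:5](/N)[CH2:3]C` and `C[C:9]#[N:2]`. Reading the labels: H2 sits on N2 in the reactant and on C3 in the product. C3-H2 forms, N2-H2 breaks, and C8-C9 breaks. The drawn double bond between C5 and C3 drops to a single bond, C8-C5 rises to a double bond, and the C9-N2 double bond is drawn triple in the nitrile product. The six reacting atoms H2, N2, C9, C8, C5 and C3 form a ring at the transition state. An amino group stands on C5 on both sides of the arrow.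

Now the forecast, kept short. The forecaster pictured one step in which the electrons shift around that six-membered ring. It reasoned that charges would not build up to any great extent, so that the substituents would act mainly through the stability of the fragments and of the cyclic transition state. The forecaster thought the amino group on C5 would feed electron density toward C3 and so bring the barrier down relative to a plain alkene. The forecaster argued that the nitrile would be a very stable product and that this should help as well. Against that, the forecaster reasoned that three bonds changing in one ring should keep the barrier from being small. The forecaster judged the hydrogen transfer between nitrogen and carbon to be geometrically awkward. On geometry, it expected C8-C9 to be considerably stretched at the transition state and N2-H2 to be elongated. The forecaster assumed that cleavage and hydrogen transfer would both be at about the middle of their change, and it inferred from this that the transition state should be central.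

Next, what the calculation gives, geometry before energy. The saddle point shows lengths of 1.26 Å for C3-H2 and 1.50 Å for N2-H2 and 1.85 Å for C8-C9 at the transition state. A note on definitions before the bond orders: by bond order is meant the Wiberg bond order in the IAO basis, by charge the IAO charge, at B3LYP-D3(BJ)/def2-SVP on the data set's geometries. For the two bonds to hydrogen the calculation gives a bond order of 0.57 for C3-H2 at the transition state and a bond order of 0.32 for N2-H2. The carbon-carbon bond that breaks comes out with a bond order of 0.58 for C8-C9. On the two breaking bonds side by side: the bond order of N2-H2 at the transition state, 0.32, is smaller than that of C8-C9, 0.58. The ring bonds that only change order show a bond order of 2.30 for C9-N2 at the transition state, a bond order of 1.24 for C8-C5 and a bond order of 1.22 for C5-C3. On how far each has come: C3-H2 stands at 60% of its change in bond order, and N2-H2 stands at 64% of its change in bond order. For the carbon-carbon bond, C8-C9 stands at 38% of its change in bond order. Comparing that bond with the forming one: at the transition state, C8-C9 is less advanced than C3-H2. As an overall figure, on average the three forming and breaking bonds stand at 54% of their change in bond order at the transition state. On charges, the calculation gives H2 with a charge of 0.19 e, N2 with a charge of -0.40 e and C3 with a charge of -0.27 e.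

Energies now, convention up front: barriers are counted from the reactant as the data set optimised it on its own; unless something else is named they are given in electronic energy, in the gas phase, at B3LYP-D3/TZVP. The energies are the RGD1 data set's own, at B3LYP-D3/TZVP; the set assigned the saddle point to this reaction with a trained classifier and reports no path followed from it at a DFT level; bond orders and charges are ours, at B3LYP-D3(BJ)/def2-SVP on the data set's geometries. The calculation gives a 39.2 kcal/mol barrier in electronic energy at B3LYP-D3/TZVP in the gas phase (above the reactant as the data set optimised it on its own). For the two sides set against each other it gives a reaction energy in electronic energy at B3LYP-D3/TZVP in the gas phase (between the molecules of the two sides, each as the data set optimised it on its own) that comes to 7.7 kcal/mol. For the back reaction it gives a reverse barrier in electronic energy at B3LYP-D3/TZVP in the gas phase (above the separate products, each as the data set optimised it on its own) that comes to 31.5 kcal/mol.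

Verdicts, item by item. On the barrier: the blind forecast of 36.0 kcal/mol for the barrier in electronic energy at B3LYP-D3/TZVP in the gas phase (above the reactant as the data set optimised it on its own) lies 3.2 kcal/mol under the calculated value. On the nitrogen-hydrogen distance: the blind forecast of 1.30 Å for N2-H2 at the transition state is 0.20 Å shorter than the calculated value. On the carbon-carbon distance: the forecast of 2.10 Å for C8-C9 is 0.25 Å longer than the calculated value. On the position of the transition state: the blind forecast that the transition state would be central holds: this is a central transition state.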